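In `[CH3:5][OH:9].C/[N:2]=[CH:7]/CC1CCC1>>[CH2:5]=[O:9].C[NH:2][CH2:7]CC1CCC1` two bonds to hydrogen have to be made and two have to be broken: H5-C7 forms and H5-C5 breaks, carrying H5 from C5 to C7; H9-N2 forms and O9-H9 breaks, carrying H9 from O9 to N2. The molecule that gives up both hydrogens is methanol, with C5 bearing H5, two further hydrogens and the oxygen O9, and O9 bearing H9. The molecule that takes them up is an imine, with a double bond between C7 and N2. The two hydrogens leave neighbouring atoms of the alcohol, C5 and O9, and arrive on neighbouring atoms of the imine, C7 and N2. N2 bears a methyl group. C7 bears one hydrogen and a methylene group. That methylene group is attached to a cyclobutane ring of four carbon atoms. The C5-O9 bond rises to a double bond, and the alcohol has become formaldehyde. The C7-N2 bond drops to a single bond, and the new secondary amine has the former H9 on N2 and the former H5 on C7. A card (the numbers of one class's reactions, counted together) of this reaction's class rests on 54 reactions that we have computed ourselves; each is, as drawn, an uncatalysed transfer of two hydrogens from an alcohol to an imine; without exception they pair an alkanol, a primary alcohol, or a secondary alcohol with a methyl group on the carbinol carbon, with an imine of formaldehyde, an N-methyl aldimine of another aldehyde or an imine of acetone; their size: 7 to 11 non-hydrogen atoms in all. All energies here are electronic, at ωB97M-V/def2-TZVP//B3LYP-D3(BJ)/def2-SVP in the gas phase, and a barrier is measured from the separated molecules. From 28.1 kcal/mol to 31.3 kcal/mol run the middle eight tenths of the card's barriers; the median of all is 29.4 kcal/mol. Estimating each member by the median of all the others gives a mean absolute error of 1.0 kcal/mol, and 85% of the members come out within two kcal/mol. This reaction's own estimate, made without it, is 29.4 kcal/mol. This reaction's own calculation finds a barrier of 29.6 kcal/mol. Against the card's middle eight tenths this barrier lies inside the span. The estimate missed by 0.2 kcal/mol, too low; that is smaller than the card's mean error of 1.0 kcal/mol. At the saddle point, for H5-C7 eight of ten of the card's reactions have 1.51 Å to 1.54 Å, the card estimates 1.53 Å, and the calculation gives 1.53 Å; for H9-N2 eight of ten of the card's reactions have 1.10 Å to 1.16 Å, the card estimates 1.14 Å, and the calculation gives 1.13 Å; for H5-C5 eight of ten of the card's reactions have 1.26 Å to 1.29 Å, the card estimates 1.28 Å, and the calculation gives 1.28 Å; for O9-H9 eight of ten of the card's reactions have 1.32 Å to 1.47 Å, the card estimates 1.37 Å, and the calculation gives 1.40 Å.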